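The bonds to be made and broken can be read from the reaction `C[C:1]1=[C:4](c2c(F)c(F)c(F)c(F)c2F)[CH2:7]S[CH2:3]1>>C[c:1]1[c:4](-c2c(F)c(F)c(F)c(F)c2F)[cH:7]s[cH:3]1.[H][H]`: H7-H3 forms, while H7-C7 and C3-H3 break. That makes one new bond and two lost ones. The ring of the reactant has five members: sulfur, C3, C1, C4 and C7. C1 carries the methyl group, C4 carries the pentafluorophenyl group, and these two carbons share the one double bond of the ring. C3 and C7 are the two methylene carbons, each bonded to sulfur, with H3 on C3 and H7 on C7. Both hydrogens leave the ring as one molecule, and neither substituent takes part in the bond changes as drawn. The ring bonds are redrawn as well: C4-C1 drops to a single bond, and C7-C4 and C1-C3 each rise to a double bond. The product is a thiophene ring with the methyl and pentafluorophenyl groups still on neighbouring carbons. The step drawn here, read from left to right, is a loss of dihydrogen from a five-membered ring (a 1,4-elimination across the ring).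

The saddle point and the minima on both sides were optimised at B3LYP-D3(BJ)/def2-SVP. The levels M06-2X/def2-TZVP and PBE0-D3(BJ)/def2-TZVP are single points on those geometries. How high does the saddle point lie above the reactant, and how far does that number differ from level to level? For the energies, here the level is B3LYP-D3(BJ)/def2-SVP in the gas phase, energies are told in electronic energy and a barrier is measured from the reactant at its lowest located minimum, save where something else is named.

The shifts come first, one level at a time. With B3LYP-D3(BJ)/def2-SVP as the reference, M06-2X/def2-TZVP//B3LYP-D3(BJ)/def2-SVP gives a barrier, counted from the reactant at its lowest located minimum, that is 4.5 kcal/mol higher, in electronic energy in the gas phase. For the remaining level, with B3LYP-D3(BJ)/def2-SVP as the reference, PBE0-D3(BJ)/def2-TZVP//B3LYP-D3(BJ)/def2-SVP moves the barrier, counted from the reactant at its lowest located minimum, by no more than 0.3 kcal/mol, in electronic energy in the gas phase: the two values count as about the same. The heights themselves come next, starting from the reference level. In the calculation, the barrier in electronic energy above the reactant at its lowest located minimum in the gas phase, always with the saddle point and the minima on both sides as optimised at B3LYP-D3(BJ)/def2-SVP, comes to 60.1 kcal/mol at B3LYP-D3(BJ)/def2-SVP, 64.6 kcal/mol at M06-2X/def2-TZVP and 59.8 kcal/mol at PBE0-D3(BJ)/def2-TZVP.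

What energy separates the two sides of the step once the hydrogen molecule has gone? The geometry's own level assigns the step a 16.7 kcal/mol reaction energy at B3LYP-D3(BJ)/def2-SVP in the gas phase, in electronic energy, between the separate, relaxed molecules of the two sides. The first of the single points gives a 15.7 kcal/mol reaction energy at M06-2X/def2-TZVP//B3LYP-D3(BJ)/def2-SVP in the gas phase, in electronic energy, between the separate, relaxed molecules of the two sides. The second yields a 17.6 kcal/mol reaction energy at PBE0-D3(BJ)/def2-TZVP//B3LYP-D3(BJ)/def2-SVP in the gas phase, in electronic energy, between the separate, relaxed molecules of the two sides.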